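The forecaster thought first of what the six-membered ring on the left of the arrow should give up. The reaction as drawn is `c1c(c(C(=O)N[c:2]2[cH:9][c:3](-c3sc4c(cccc4)n3)ccc2OC)cc(c1N1CCN(CC1)C)[N+]([O-])=O)Cl.[CH3:7]>>C1(OC)=CC=[C:3]([C@@H:9]([CH3:7])[C:2]1NC(=O)c1c(Cl)cc(N2CCN(CC2)C)c(c1)[N+]([O-])=O)c1sc2ccccc2n1`. As drawn, the step is an attack of a small carbon radical at a carbon of a six-membered aromatic ring.

The forecaster reasoned that C9 would change from planar to tetrahedral as the new bond formed. It argued that the ring would lose its aromatic stabilization. That loss was thought to set a real barrier for an otherwise strongly favourable carbon-carbon bond formation. The forecaster expected the substituents to bring this barrier below that of an unsubstituted benzene ring. It reasoned that attack at C9 would place the unpaired electron on C2, C3 and the para ring methine. The forecaster judged that spin on C3 should spread into the benzothiazolyl ring, and that part of this help should be felt at the saddle point. The amide nitrogen on C2 was expected to offer some further stabilization of the adjacent spin. The forecaster thought that the methoxy group and polar effects should matter only slightly. The groups on C2 and C3 were expected to add only a small penalty, since the methyl should approach from above the ring. The forecaster reasoned that a strongly exothermic step should have an early transition state, with the forming C9-C7 bond still long.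

Energies are gas-phase electronic energy, counted from the isolated molecules. The coordinates and energies were obtained with the neural network potential OrbMol v2.

The calculation gives a 5.9 kcal/mol barrier, and the blind forecast of 6.5 kcal/mol for the barrier lay 0.6 kcal/mol too high. The step carries a -19.2 kcal/mol reaction energy, between the separated, relaxed molecules of the two sides. The path was followed from one initial conformer.

The geometry comes next. The drawn product carries the new bond C9-C7, and C9 there is bonded to C2 and C3 as well as to the methyl carbon. C9-C2 and C3-C9 are the two ring bonds at that carbon. For these two ring bonds the optimised structures have a C9-C2 separation of 1.38 Å in the path's first minimum and a C3-C9 distance of 1.40 Å at the path's start. Next stand a C9-C2 distance of 1.41 Å at the saddle and a C3-C9 distance of 1.42 Å in the transition state. Then come a C9-C2 distance of 1.50 Å at the product end and a C3-C9 distance of 1.50 Å at the end of the path.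

The remaining question is the bond between the ring and the methyl carbon. Here the computed geometry has C9-C7 measuring 1.55 Å at the product end of the path. Beside this stands a C9-C7 distance of 2.21 Å at the saddle point, and the forecast of 2.31 Å for C9-C7 was 0.10 Å too long. The potential was trained to match ωB97M-V/def2-TZVPD. To match DFT on steps of this kind, the energy of the separated reactants was raised by four tenths of a kcal/mol.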